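How far have the two new bonds come when this pair of molecules stands at its saddle point? Let us put the drawing on the board: `C[C:4]#[N+:1][N-:2]c1ccccc1.CCO[C:9]#[CH:6]>>CCO[c:9]1[c:4](C)[n:1][n:2](-c2ccccc2)[cH:6]1`. The step drawn here, read from left to right, is a 1,3-dipolar cycloaddition of a nitrile imine to an alkyne. We name the players: partner A is `C[C:4]#[N+:1][N-:2]c1ccccc1`, which bears N1, N2 and C4, and partner B is `[CH:6]#[C:9]OCC`, which bears C6 and C9.

Now we read the left side. In partner A, N1 carries the positive formal charge and N2 the negative one. N2 also bears the phenyl ring, and C4 bears a methyl group. In partner B, C9 bears the ethoxy group and C6 carries a hydrogen. The product on the right holds a five-membered ring built from both partners. Two bonds form: C4-C9 and N2-C6. We also see that C4-N1 and C9-C6 are drawn triple on the left and stand in the ring on the right. Three questions are open for us. How do the two new bonds compare at the saddle point? Which partner gives electrons there? How high is the climb, and where does the step end?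

We begin with the geometry. The optimised saddle point has lengths of 2.27 Å for C4-C9 and 2.55 Å for N2-C6 at the transition state. The finished ring has a C4-C9 distance of 1.43 Å at the product end of the path and an N2-C6 distance of 1.38 Å.

To go beyond distances, we fix our terms: by bond order is meant the Wiberg bond order in the IAO basis, by charge the IAO charge, at B3LYP-D3(BJ)/def2-SVP. At the saddle point we find C4-C9 with a bond order of 0.22 at the transition state and N2-C6 with a bond order of 0.16. The two bonds drawn triple on the left show C4-N1 with a bond order of 2.13 and C9-C6 with a bond order of 2.53. The two forming bonds have made 15% of their change in bond order on average. In the calculation, C4-C9 and N2-C6 are about equally far along at the transition state. We note a synchronicity of 0.86 at the transition state. The transition state is early, and the path has a single stage.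

Next we follow the electrons. Partner A has given up 0.06 e of charge at the transition state, and partner B has taken up 0.06 e of charge at the transition state. Turning to the frontier orbitals, we see that the gap from the HOMO of partner A to the LUMO of partner B at B3LYP-D3(BJ)/def2-SVP, 6.7 eV, is larger than the gap from the HOMO of partner B to the LUMO of partner A at B3LYP-D3(BJ)/def2-SVP, 5.6 eV.

That leaves the energy, so we set our convention: what follows is electronic energy at ωB97M-V/def2-TZVP on geometries from B3LYP-D3(BJ)/def2-SVP in the gas phase wherever nothing else is named, with each barrier counted from the complex of the two partners. For the climb from the complex, the calculation gives an 11.6 kcal/mol barrier above the complex of the two partners, in electronic energy at ωB97M-V/def2-TZVP//B3LYP-D3(BJ)/def2-SVP in the gas phase. The step closes with a reaction energy between the minima at the two ends of the path, in electronic energy at ωB97M-V/def2-TZVP//B3LYP-D3(BJ)/def2-SVP in the gas phase that comes to -107.9 kcal/mol.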